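In `C=[CH:7][N:5]=[C:1]=N` and `C=[C:7](N)[N:5]=[C:1]=N`, C7 carries a methylene end and is bonded to N5, and N5 is doubly bonded to C1, which is in turn doubly bonded to a terminal nitrogen. In the amino member, C7 also carries the amino group, where the hydrogen member has a hydrogen. The partner in both reactions is water. The hydrogen member runs as `C=[CH:7][N:5]=[C:1]=N.[OH2:8]>>[H]/N=[C:1](\[NH:5][OH:8])[CH:7]=C`, and the amino member as `C=[C:7](N)[N:5]=[C:1]=N.[OH2:8]>>[H]/N=[C:1](\[NH:5][OH:8])[C:7](=C)N`. Read from the drawings, C1-C7 forms and N5-C7 breaks, so C7 moves from N5 to C1. N5-H8 and N5-O8 form, O8-H8 breaks, and N5-C1 drops to a single bond. The one group that differs therefore stands directly on an atom that exchanges one bond partner for another.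

The forecaster reasoned that C7 would pass through a bridging position between N5 and C1 and would carry cationic character there. It reasoned that an amino group on C7 would feed its lone pair into the emptying orbital as the bond to N5 loosened. The same donation should make C7 a better partner for C1. The forecaster concluded that the amino member would have the lower barrier, and it put a figure on the gap.

Unless something else is named, an energy here is an electronic energy at ωB97M-V/def2-TZVP on geometries from B3LYP-D3(BJ)/def2-SVP in the gas phase, and a barrier is counted from the complex of the two partners. The blind forecast that the amino member would have the lower barrier does not hold: the barrier in electronic energy above the complex of the two partners at ωB97M-V/def2-TZVP//B3LYP-D3(BJ)/def2-SVP in the gas phase for the hydrogen member, 85.0 kcal/mol, is lower than that for the amino member, 87.4 kcal/mol. On the size of the separation, the blind forecast of 4.0 kcal/mol for the gap by which the amino member would lie below the other, both barriers taken in electronic energy above the complex of the two partners at ωB97M-V/def2-TZVP//B3LYP-D3(BJ)/def2-SVP in the gas phase, came out 6.4 kcal/mol too large. From one member to the other, the barrier in electronic energy above the complex of the two partners at ωB97M-V/def2-TZVP//B3LYP-D3(BJ)/def2-SVP in the gas phase of the amino member lies 2.4 kcal/mol above that of the hydrogen member. With the functional used for the geometries, the hydrogen member has an 85.1 kcal/mol barrier in electronic energy above the complex of the two partners at B3LYP-D3(BJ)/def2-SVP in the gas phase for the hydrogen member. The amino member comes to an 83.6 kcal/mol barrier in electronic energy above the complex of the two partners at B3LYP-D3(BJ)/def2-SVP in the gas phase for the amino member.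

The drawings fix the list of bonds, and the calculation supplies how far each has come at the saddle point. By bond order is meant the Wiberg bond order in the IAO basis, by charge the IAO charge, at B3LYP-D3(BJ)/def2-SVP. The group stands on C7. The two bonds at that atom are N5-C7 and C1-C7. Here, at the transition state of the hydrogen member, N5-C7 and C1-C7 are about equally far along, and at the transition state of the amino member, N5-C7 and C1-C7 are about equally far along.

Then comes the new bond to oxygen. At the transition state of the hydrogen member, N5-O8 is less advanced than C1-C7, and at the transition state of the amino member, N5-O8 is less advanced than C1-C7. The hydrogen H8 is the remaining question, at both of its bonds. At the transition state of the hydrogen member, C1-C7 is further along than N5-H8, and at the transition state of the amino member, N5-H8 is less advanced than C1-C7. On the side of the bond that breaks, C1-C7 is further along than O8-H8 at the transition state of the hydrogen member, and at the transition state of the amino member, C1-C7 is further along than O8-H8. Within the hydrogen member, at the transition state of the hydrogen member, N5-O8 is further along than N5-H8.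

Taking the step as a whole, the transition state is late in both members. Across the reacting bonds and the two central atoms, the two members are about the same in the mean share of their change in bond order that the several forming and breaking bonds have made, the charge on N5, the charge on C1 and the synchronicity, all at the transition state. Where the path ends, the reaction energy in electronic energy between the minima at the two ends of the path at ωB97M-V/def2-TZVP//B3LYP-D3(BJ)/def2-SVP in the gas phase for the hydrogen member, 22.7 kcal/mol, and that for the amino member, 23.5 kcal/mol, are about the same.

Three atoms remain to be compared by charge. On the carbon that carries the varied group, the charge on C7 at the transition state of the amino member, 0.14 e, is more positive than that at the transition state of the hydrogen member, -0.13 e. By this measure, the forecast of cationic character on C7 does not hold for the hydrogen member. For the transferred hydrogen, the charge on H8 at the transition state of the amino member, 0.34 e, is more negative than that at the transition state of the hydrogen member, 0.37 e. At the oxygen, the charge on O8 at the transition state of the amino member, -0.53 e, is more negative than that at the transition state of the hydrogen member, -0.48 e.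

Does the charge on O8 at the transition state go along with the barrier here?

In this pair the lower barrier in electronic energy above the complex of the two partners at ωB97M-V/def2-TZVP//B3LYP-D3(BJ)/def2-SVP in the gas phase goes with the less negative charge on O8 at the transition state.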